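Read the drawing first. The nitrone is `C1CC1[N+:5](=[CH2:4])[O-:9]`. C4 is a bare methylene end, doubly bonded to N5. N5 carries the formal positive charge and the cyclopropyl ring, while O9 carries the formal negative charge and has no substituent. The alkyne is `C[C:1]#[C:3]c1cccnc1`. C1 bears the methyl group, C3 bears the pyridine ring, and the triple bond joins these two carbons.

So the two ends of the nitrone, C4 and O9, have to reach the two alkyne carbons, and there are two ways to pair them. Both paths start from the same two molecules, and each makes one new carbon-carbon bond and one new carbon-oxygen bond. Path 1 is drawn as `C1CC1[N+:5](=[CH2:4])[O-:9].C[C:1]#[C:3]c1cccnc1>>C[C:1]1=[C:3](c2cccnc2)[O:9][N:5](C2CC2)[CH2:4]1`. There C4-C1 forms and O9-C3 forms, so the oxygen ends up on the carbon with the pyridine ring. Path 2 is drawn as `C1CC1[N+:5](=[CH2:4])[O-:9].C[C:1]#[C:3]c1cccnc1>>C[C:1]1=[C:3](c2cccnc2)[CH2:4][N:5](C2CC2)[O:9]1`. There C4-C3 forms and O9-C1 forms, so the oxygen ends up on the carbon with the methyl group. Each product holds a five-membered ring, and on both paths C4-N5 drops to a single bond and C1-C3 drops to a double bond.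

The forecaster reasoned that C4 would make the new bond that runs furthest at the transition state. The forecaster argued that attack of C4 on C1 would leave electron deficiency on C3, and that the pyridine ring would delocalise it. It reasoned that attack of C4 on C3 would leave that deficiency on C1, where only a methyl group could help. The forecaster thought that the pyridine ring would put the larger lobe of the alkyne's accepting orbital on C1, and that C4 would prefer to bond there. The forecaster expected that path 1 would have the lower barrier.

The setting, unless another is named: electronic energy, ωB97M-V/def2-TZVP//B3LYP-D3(BJ)/def2-SVP, the gas phase, with a barrier measured from the separated molecules. As for the two barriers, the blind forecast that path 1 would have the lower barrier does not hold: the barrier in electronic energy above the separated molecules at ωB97M-V/def2-TZVP//B3LYP-D3(BJ)/def2-SVP in the gas phase on path 2, 14.1 kcal/mol, and that on path 1, 14.8 kcal/mol, are about the same. Written as a gap, the barrier in electronic energy above the separated molecules at ωB97M-V/def2-TZVP//B3LYP-D3(BJ)/def2-SVP in the gas phase of path 1 and that of path 2 lie 0.7 kcal/mol apart, which counts as about the same. Path 2 and path 1 lie too close to name a winner.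

Now the transition states, where the reacting atoms form a ring of five atoms on each path. By bond order is meant the Wiberg bond order in the IAO basis, at B3LYP-D3(BJ)/def2-SVP. Taking path 1 by its two new bonds, C4-C1 stands at 39% of its change in bond order at the transition state of path 1, and O9-C3 stands at 24% of its change in bond order. Put as a comparison, C4-C1 is further along than O9-C3 at the transition state of path 1. Then path 2: C4-C3 stands at 34% of its change in bond order at the transition state of path 2, and O9-C1 stands at 32% of its change in bond order. For this pair, at the transition state of path 2, C4-C3 and O9-C1 are about equally far along.

Next, the two saddle points side by side. The mean share of their change in bond order that the two forming bonds have made at the transition state of path 2, 33%, and that at the transition state of path 1, 32%, are about the same. On their position along the path, the transition state is early in both paths. The balance between the two forming bonds is a separate question, and here the synchronicity at the transition state of path 1, 0.76, is smaller than that at the transition state of path 2, 0.97.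

Turning to the products, the reaction energy in electronic energy between the separate, relaxed molecules of the two sides at ωB97M-V/def2-TZVP//B3LYP-D3(BJ)/def2-SVP in the gas phase on path 2, -51.2 kcal/mol, is lower than that on path 1, -49.1 kcal/mol. The same two transition states also give a second pair of barriers: the barrier in electronic energy above the separated molecules at B3LYP-D3(BJ)/def2-SVP in the gas phase on path 2, 10.0 kcal/mol, and that on path 1, 9.3 kcal/mol, are about the same.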